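For the step `C/[C:4](C1OCCO1)=[S+:6]\[O-:8].O=C[CH:7]=[CH2:2]>>C[C@@:4]1(C2OCCO2)[S:6][O:8][CH2:2][C@H:7]1C=O`, state which bonds change, where the transition state lies on the path, how high the barrier is and how the two new bonds run along the path.

The answer starts from the structures as drawn. In `C/[C:4](C1OCCO1)=[S+:6]\[O-:8]`, C4 carries a methyl group and a dioxolane ring, and it is doubly bonded to S6. S6 in turn carries O8, and the drawing gives S6 a formal positive charge and O8 a formal negative charge. In `O=C[CH:7]=[CH2:2]`, C7 carries the formyl group and C2 is the terminal methylene carbon; C7 and C2 are joined by the carbon-carbon double bond. In `C[C@@:4]1(C2OCCO2)[S:6][O:8][CH2:2][C@H:7]1C=O`, C4, S6, O8, C2 and C7 stand in one ring, with the methyl group and the dioxolane ring still on C4 and the formyl group still on C7.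

Comparing the two sides gives the bond changes. C4-C7 forms, which links the carbon bearing the dioxolane ring to the carbon bearing the formyl group. O8-C2 forms, which links the oxygen to the methylene carbon. C4-S6 drops to a single bond, and C7-C2 drops to a single bond.

As drawn, from left to right, this step is a 1,3-dipolar cycloaddition of a sulfine (a thiocarbonyl oxide) to an alkene.

Three matters remain open for the calculation: the place of the transition state, its height, and the course of the two new bonds. What follows is electronic energy at B3LYP-D3(BJ)/def2-SVP in the gas phase wherever nothing else is named, with each barrier counted from the complex of the two partners. Bond orders are Wiberg bond orders in the IAO basis.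

Where on the path does the transition state lie? The transition state comes at 50% of the stretch of the path in which the bonds change. The atoms to look at there are C4, C7, O8 and C2: at 50% of the stretch of the path in which the bonds change the electronic energy at B3LYP-D3(BJ)/def2-SVP in the gas phase is 18.9 kcal/mol above the complex of the two partners, with C4-C7 at 2.37 Å (bond order 0.30), O8-C2 at 1.96 Å (0.45).

How far have the bond changes come at that point? Judged by how far the bond changes have come, the transition state is early.

How high is the barrier? The calculation gives a barrier in electronic energy above the complex of the two partners at B3LYP-D3(BJ)/def2-SVP in the gas phase that comes to 18.9 kcal/mol. Beside it stands a barrier in electronic energy above the complex of the two partners at ωB97M-V/def2-TZVP//B3LYP-D3(BJ)/def2-SVP in the gas phase that comes to 27.1 kcal/mol.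

Does the path run in one stage or in several? The path runs in one stage.

Do the two new bonds change together or one after the other? C4-C7 reaches half of its change at 63% of the stretch of the path in which the bonds change, and O8-C2 reaches half of its change at 52% of that stretch.

Turn once more to C4-C7 and O8-C2: at 97% of the stretch of the path in which the bonds change the electronic energy at B3LYP-D3(BJ)/def2-SVP in the gas phase is 12.1 kcal/mol below the complex of the two partners, with C4-C7 at 1.81 Å (bond order 0.85), O8-C2 at 1.46 Å (0.94).

At 97% of that stretch the path is not yet at its end: the energy there lies 12.9 kcal/mol above the minimum at the product end of the path. The step has a reaction energy of -25.0 kcal/mol in electronic energy between the minima at the two ends of the path at B3LYP-D3(BJ)/def2-SVP in the gas phase. A basis as small as def2-SVP describes oxidised sulfur poorly. On the same geometries the more reliable ωB97M-V/def2-TZVP gives this step a reaction energy of -21.7 kcal/mol.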